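I start with what the forecaster could see: the structures, the bonds that change, the level and the medium. It could see no number from the calculation. So I write the step down and read it as it stood. The step as drawn is `CC[C:7]#[N+:2][O-:5].CS/[CH:9]=[CH:3]/C>>CC[C:7]1=[N:2][O:5][C@H:9](SC)[C@H:3]1C`.

The step drawn here, read from left to right, is a 1,3-dipolar cycloaddition of a nitrile oxide to an alkene.

Partner A is `CC[C:7]#[N+:2][O-:5]`, which bears N2, O5 and C7, and partner B is `C/[CH:3]=[CH:9]/SC`, which bears C3 and C9.

I read the atoms one at a time. C7 carries the ethyl group. N2 sits between C7 and O5. C9 carries the methylthio group, and C3 carries the methyl group. Two bonds form: C7-C3 and O5-C9. C3-C9 drops to a single bond, and C7-N2 drops to a double bond. The product ring holds five atoms: C3, C7, N2, O5 and C9. That much is plain from the drawing.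

Now the forecaster's reasoning. The forecaster reasoned that an alkene with a group on each carbon should have a somewhat higher barrier than a terminal one. It thought the methylthio group would lower the barrier through better orbital matching with the dipole. It concluded that the internal alkene and the lost conjugation with sulfur would partly offset that gain. Next came the two forming bonds. The forecaster reasoned that the donor effect of sulfur would drive C7-C3. It expected C7-C3 to be the shorter of the two at the transition state. It mistakenly took the oxygen end to be less nucleophilic, though oxygen is the more nucleophilic end of a nitrile oxide, and argued that this end would form its bond later. The forecaster judged that the reaction would be strongly exothermic, so the transition state should lie early. Both forming bonds should still be long there.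

I have the expectations down. Now I turn to the calculation, one item at a time. The path has a single stage. How high is the climb? What follows is electronic energy at ωB97M-V/def2-TZVP on geometries from B3LYP-D3(BJ)/def2-SVP in the gas phase, with each barrier counted from the separated molecules, wherever nothing else is named. The calculation gives a 12.8 kcal/mol barrier at ωB97M-V/def2-TZVP//B3LYP-D3(BJ)/def2-SVP in the gas phase, in electronic energy, above the separated molecules. The blind forecast of 13.0 kcal/mol for the barrier in electronic energy above the separated molecules at ωB97M-V/def2-TZVP//B3LYP-D3(BJ)/def2-SVP in the gas phase lies 0.2 kcal/mol over the calculated value and counts as a hit. I note the energy of the whole step too. Across it the calculation has a -49.9 kcal/mol reaction energy at ωB97M-V/def2-TZVP//B3LYP-D3(BJ)/def2-SVP in the gas phase, in electronic energy, between the separate, relaxed molecules of the two sides.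

Now the geometry of the saddle point. I take the new carbon-carbon bond. The optimised structure has C7-C3 measuring 2.15 Å at the transition state. The forecast of 2.20 Å for C7-C3 is 0.05 Å longer than the calculated value and counts as a hit. For scale, I note C7-C3 measuring 1.52 Å at the product end of the path.

I move on to the new carbon-oxygen bond. The same structure has O5-C9 measuring 2.49 Å at the transition state. The forecast of 2.40 Å for O5-C9 is 0.09 Å shorter than the calculated value and counts as a hit. Again for scale, I note O5-C9 measuring 1.43 Å at the product end of the path.

Lengths are done. Electrons come next. Charges are IAO charges and bond orders are Wiberg bond orders in the IAO basis, at B3LYP-D3(BJ)/def2-SVP. I begin with the frontier orbitals. The gap from the HOMO of partner B to the LUMO of partner A at B3LYP-D3(BJ)/def2-SVP, 6.2 eV, is smaller than the gap from the HOMO of partner A to the LUMO of partner B at B3LYP-D3(BJ)/def2-SVP, 7.0 eV. Now the charge on the two partners. Partner B has given up 0.08 e of charge at the transition state, and partner A has taken up 0.08 e of charge at the transition state.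

What about the bonds already present in the partners? The saddle point carries a C7-N2 bond order of 2.10 at the transition state, a C3-C9 bond order of 1.57 and an N2-O5 bond order of 1.37. I go back to the new bonds. There I find a C7-C3 bond order of 0.32 and an O5-C9 bond order of 0.18. How far have they come? C7-C3 has made 33% of its change in bond order, and O5-C9 has made 19% of its change in bond order. The two forming bonds have made 26% of their change in bond order on average. That leaves the look of the saddle point. The blind forecast that the transition state would be early holds: this is an early transition state.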